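The forecaster could see the structures at the two ends of the step, the bond that changes, the level and the medium, and it could see no number of the calculation. What lay before it was this step: `FC(F)(F)Oc1cs[c:9]([N:7]=[N+:4]=[N-:3])[n:5]1>>FC(F)(F)Oc1cs[c:9]2[n:7][n:4][n:3][n:5]12`.

The step drawn here, read from left to right, is an azide-tetrazole ring closure.

What do the drawn structures say? Read along the chain, C9 carries N7, N7 carries N4, and N4 carries N3, the open end of the azide group. N5 stands in the ring beside C9, and sulfur stands on the other side of C9. The trifluoromethoxy group sits on the ring carbon next to N5. N5-N3 forms, and no bond breaks. The chain is thereby tied back to the ring through C9, N7, N4, N3 and N5. The product carries a new five-membered ring of four nitrogens and one carbon, fused to the ring that holds the sulfur.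

How hard should the closure be? The forecaster pictured the lone pair on N5 attacking the electrophilic end of the azide. It reasoned that the ring nitrogen would be a weak nucleophile. The forecaster argued that the trifluoromethoxy group would pull electron density out of the ring through induction. The sulfur was expected to give some density back to C9 and to offer N5 no strong help. The forecaster concluded that the barrier should sit somewhat above the middle for closures on electron-poor rings of this sort, and it guessed a figure on those grounds.

What should the transition state look like? Bending the azide and losing its cumulated character should cost energy early. The forecaster reasoned that the gain from the new ring should arrive only once the ring was nearly closed. It inferred an intermediate geometry for the transition state. The forming bond should be contracted from the nonbonded separation and still longer than the final ring bond. The forecaster guessed a definite distance for N5-N3 from this picture and concluded that the position would be central.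

Does the calculation find one barrier or several? The path runs in one stage, and its saddle point has a single imaginary frequency of 319i cm-1.

How high is the climb? Energies are given in electronic energy at ωB97M-V/def2-TZVP//B3LYP-D3(BJ)/def2-SVP in the gas phase, unless something else is named, and a barrier is counted from the minimum at the reactant end of the path. The surroundings come up for inspection at the start. Going from the gas phase to the SMD (solvation model based on density) continuum model of acetonitrile at B3LYP-D3(BJ)/def2-SVP, in electronic energy, lowers the barrier, counted from the minimum at the reactant end of the path, by 1.5 kcal/mol. For the other medium the picture reads differently. Going from the gas phase to the SMD (solvation model based on density) continuum model of toluene at B3LYP-D3(BJ)/def2-SVP, in electronic energy, moves the barrier, counted from the minimum at the reactant end of the path, by 1.0 kcal/mol, which counts as about the same. Then comes the question of method. The barrier in electronic energy above the minimum at the reactant end of the path in the gas phase, always with the saddle point and the minima on both sides as optimised at B3LYP-D3(BJ)/def2-SVP, comes to 27.5 kcal/mol at B3LYP-D3(BJ)/def2-SVP, 26.0 kcal/mol at M06-2X/6-31G(d), 25.9 kcal/mol at PBE0-D3(BJ)/def2-TZVP, 26.7 kcal/mol at ωB97X-D/6-311+G(d,p) and 24.8 kcal/mol at ωB97M-V/def2-TZVP. The blind forecast of 24.0 kcal/mol for the barrier in electronic energy above the minimum at the reactant end of the path at ωB97M-V/def2-TZVP//B3LYP-D3(BJ)/def2-SVP in the gas phase came out 0.8 kcal/mol too low, which counts as a hit.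

Where does the closed form stand against the open one? The step comes with a reaction energy of 6.0 kcal/mol in electronic energy between the minima at the two ends of the path at ωB97M-V/def2-TZVP//B3LYP-D3(BJ)/def2-SVP in the gas phase.

How long is the new bond on its way to closing? The product end has an N5-N3 distance of 1.35 Å at the product end of the path. The transition state has an N5-N3 distance of 1.86 Å at the transition state. The forecast of 1.95 Å for N5-N3 came out 0.09 Å too long, which counts as a hit.

How far have the bonds come at that point? For this question, by bond order is meant the Wiberg bond order in the IAO basis, by charge the IAO charge, at B3LYP-D3(BJ)/def2-SVP. The transition state carries a bond order of 0.55 for N5-N3 at the transition state, alongside a bond order of 1.28 for C9-N7 and a bond order of 2.04 for N4-N3. The ring bond at C9 stands with a bond order of 1.40 for C9-N5.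

What of the two atoms that join? The open azide has N5 with a charge of -0.34 e at the reactant end of the path, and it has N3 with a charge of -0.10 e. The saddle region brings N5 with a charge of -0.21 e at the transition state, and with it N3 with a charge of -0.03 e.

Where on the path, then, does the transition state lie? N5-N3 stands at 45% of its change in bond order. The blind forecast that the transition state would be central holds: the transition state is central.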